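The forecaster had the structures in front of it, along with the bonds that change, the level, the medium and the question. It saw no number of the calculation: no energy, no length, no bond order. The step as drawn is `COC(=O)[C:3]1=[CH:7][CH:5]=[CH:9]C1.c1coc(C[CH:2]=[O:8])n1>>COC(=O)[C@:3]12C[C@H:9]([CH:5]=[CH:7]1)[O:8][C@@H:2]2Cc1ncco1`.

The step drawn here, read from left to right, is a hetero-Diels-Alder reaction of a diene with a heterodienophile.

Partner A is `COC(=O)[C:3]1=[CH:7][CH:5]=[CH:9]C1`, which bears C3, C5, C7 and C9, and partner B is `[O:8]=[CH:2]Cc1ncco1`, which bears C2 and O8. The ring of partner A carries the ester group on C3, and a methylene links the aldehyde carbon C2 of partner B to the oxazole ring. Two bonds form, C3-C2 and C9-O8, so the two molecules close into a bridged ether and C3 becomes a quaternary carbon. C7-C5 rises to a double bond, while C3-C7, C5-C9 and C2-O8 each drop to a single bond.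

What height should the barrier have? The forecaster reasoned that the carbon-oxygen pi bond of the aldehyde was strong and polarized. It thought that such a bond would be a poor partner for a simple diene. The ester on C3 was thought to deactivate the diene further by lowering its nucleophilicity. The oxazole ring should stay mostly a spectator, with a slight inductive pull. The loss of translational and rotational entropy in a step joining two molecules should add a penalty in free energy. The forecaster inferred a figure for the barrier from these costs.

How long should the two forming bonds be at the transition state? The forecaster reasoned that the carbonyl carbon C2 would stay the natural electrophile despite the ester on C3. It expected C3-C2 to be the more advanced bond. C9-O8 was thought to lag, since the oxygen would bond only weakly to C9.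

Where on the path should the transition state stand? The forecaster pictured both forming distances as short of nonbonded contact and still apart from their product values. It concluded that the transition state would sit roughly midway and count as central.

Now the calculation, and first the height. Unless something else is named, an energy here is a free energy (harmonic, 1 M) at M06-2X/def2-TZVP on geometries from B3LYP-D3(BJ)/def2-SVP in the gas phase and a barrier is counted from the separated molecules. In the calculation, level after level on the same structures (the saddle point and the minima on both sides, from B3LYP-D3(BJ)/def2-SVP), the barrier in free energy (harmonic, 1 M) above the separated molecules in the gas phase reads 27.8 kcal/mol at B3LYP-D3(BJ)/def2-SVP, 27.1 kcal/mol at B3LYP-D3(BJ)/6-31G(d), 33.5 kcal/mol at B3LYP-D3(BJ)/def2-TZVP, 31.2 kcal/mol at ωB97M-V/def2-TZVP and 32.1 kcal/mol at M06-2X/def2-TZVP. The blind forecast of 29.0 kcal/mol for the barrier in free energy (harmonic, 1 M) above the separated molecules at M06-2X/def2-TZVP//B3LYP-D3(BJ)/def2-SVP in the gas phase was 3.1 kcal/mol too low. The whole step comes with a 6.8 kcal/mol reaction energy in free energy (harmonic, 1 M) between the separate, relaxed molecules of the two sides at M06-2X/def2-TZVP//B3LYP-D3(BJ)/def2-SVP in the gas phase.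

What does the path look like? The path has a single stage, and its saddle point has a single imaginary frequency of 548i cm-1. The reacting atoms at the transition state form a ring of six atoms, in the endo arrangement, with the carbonyl group on C3 s-cis.

How long are the forming bonds there? The carbon-carbon bond in the making has C3-C2 measuring 2.04 Å at the transition state. The forecast of 2.15 Å for C3-C2 was 0.11 Å too long, which counts as a hit. The carbon-oxygen bond in the making shows C9-O8 measuring 1.93 Å. The forecast of 2.35 Å for C9-O8 was 0.42 Å too long. The two bonds settle at C3-C2 measuring 1.58 Å at the product end of the path and C9-O8 measuring 1.46 Å. In the motion across the saddle point, of the stretching of the two forming bonds in the imaginary mode, C3-C2 makes up 57%. Along the path C3-C2 and C9-O8 change together.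

How do the frontier orbitals of the separate molecules stand? For partner A the calculation has the HOMO of partner A at -6.4 eV at B3LYP-D3(BJ)/def2-SVP and the LUMO of partner A at -1.7 eV at B3LYP-D3(BJ)/def2-SVP. For partner B it has the HOMO of partner B at -6.9 eV at B3LYP-D3(BJ)/def2-SVP and the LUMO of partner B at -1.1 eV at B3LYP-D3(BJ)/def2-SVP. The gap from the HOMO of partner A to the LUMO of partner B at B3LYP-D3(BJ)/def2-SVP, 5.4 eV, and the gap from the HOMO of partner B to the LUMO of partner A at B3LYP-D3(BJ)/def2-SVP, 5.3 eV, are about the same.

How much charge crosses between the two molecules on the way up? The charges are IAO charges and the bond orders are of Wiberg's kind, in the IAO basis, at B3LYP-D3(BJ)/def2-SVP. Partner A has given up 0.19 e of charge at the transition state, and partner B has taken up 0.19 e of charge at the transition state.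

How far have the bonds come at the saddle point? For the forming pair, the bond order of C3-C2 at the transition state, 0.47, and that of C9-O8, 0.42, are about the same. In the carbon framework of the diene the computed structure has a bond order of 1.53 for C7-C5 at the transition state, a bond order of 1.27 for C3-C7 and a bond order of 1.32 for C5-C9. The aldehyde group stands at a bond order of 1.37 for C2-O8. C3-C2 stands at 51% of its change in bond order, and C9-O8 stands at 46% of its change in bond order. On average the two forming bonds stand at 49% of their change in bond order. The blind forecast that the transition state would be central holds: the transition state is central.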